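How far along its path does the saddle point of this step lie, and does it stand where others of its kind stand?

Start with the drawing and read the groups at the reacting atoms: `CCS[C:4](=O)[O:8]/[C:1](C)=[CH:3]\[C:7](CC)=[O:2]>>CCS[C:4](=O)[O:2]/[C:7](CC)=[CH:3]\[C:1](C)=[O:8]`. On the left, C4 is a carbonyl carbon: it carries a doubly bonded oxygen that bears no label, an ethylthio group, and O8. O8 joins C4 to C1. C1 bears a methyl group and is doubly bonded to C3. C3 carries one hydrogen and stands between C1 and C7. C7 bears an ethyl group and is doubly bonded to O2, a ketone oxygen. On the right, the same atoms appear in a new arrangement: C4, with its ethylthio group and its unlabelled oxygen, now stands on O2; C7 keeps its ethyl group and is doubly bonded to C3; C1 keeps its methyl group and is doubly bonded to O8. The step drawn here, read from left to right, is a 1,5-shift of an acyl group between the two oxygens of an enol ester of a 1,3-dicarbonyl compound.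

Now take the changes one by one, as you can with a pencil. One bond forms: O2-C4 is the new bond, joining the ketone oxygen of the left side to the carbonyl carbon. One bond breaks: O8-C4, the link between that same carbon and the enol oxygen. The other four bonds along the chain between the two oxygens stay in place and change order. C7-C3 rises to a double bond. C1-O8 rises to a double bond. O2-C7 drops to a single bond. C3-C1 drops to a single bond.

Walk along the chain O8, C1, C3, C7, O2. On the left it reads single, double, single, double; on the right it reads double, single, double, single. The two ends of that chain are the two oxygens, and C4 is bonded to one of them on each side. The ethylthio group and the unlabelled oxygen on C4 are the same on both sides, and none of their bonds is among those that change. The two sides still differ as molecules: on the left C4 is attached through the oxygen on the methyl-bearing carbon, on the right through the oxygen on the ethyl-bearing carbon. Reactant and product are isomers.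

Your question concerns the point between these two structures, and a path followed from the saddle point down to both ends answers it.

Counted from the minimum at the reactant end of the path, the energies are electronic, at B3LYP-D3(BJ)/def2-SVP in the gas phase; how far a bond has come is measured by the share made of its change in Wiberg bond order from end to end of the path. 17.9 kcal/mol up to the saddle point, -0.3 kcal/mol from end to end of the path. The saddle point has O2-C4 at 1.70 Å (bond order 0.51) and O8-C4 at 1.64 Å (bond order 0.57). On the mean the two forming and breaking bonds have come 47% of their way at the saddle point; the 73 steps of its class computed alike show a median of 50%, eight of ten between 49% and 51%: this step lies under the lower end of that span. Of these steps the half with a reaction energy of +0.3 kcal/mol or under has its saddle points at a median of 50%, the other half at 51%: within a point of each other: in this class the two halves do not part; this step is of the half with the lower reaction energies. Three classes computed alike, in the order of their median reaction energies, each with that median and with the median of how far the bonds have come at its saddle points: 118 steps of the kind a 1,3-dipolar cycloaddition of a nitrile oxide to an alkyne: -76.2 kcal/mol, 18%; 53 steps of the kind a [2+2] cycloaddition of a ketene with an alkene to a cyclobutanone: -28.4 kcal/mol, 41%; this step's own class, 73 steps: +0.3 kcal/mol, 50%. A next step of this step's class has one point to allow for around the class's median: eight of ten or more of its steps keep within that.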